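Two substituents frame the reacting atoms in `CC(C)Oc1cc[c:5]([O:2][C:7](C)=[S:9])cc1>>CC(C)Oc1cc[c:5]([S:9][C:7](C)=[O:2])cc1`: a methyl group on C7 and, across the benzene ring from C5, an isopropoxy group. The step drawn here, read from left to right, is a 1,3 shift of an aryl group from oxygen to sulfur in O-aryl thiono compounds. The reactant is built around C7, a thiocarbonyl carbon that bears the methyl group, a double bond to S9 and a single bond to O2. S9 is terminal and is bonded to C7 alone. O2 links C7 to C5, a carbon of the benzene ring, and the two ring carbons flanking C5 each carry a hydrogen atom. At C5, the drawing exchanges one bond for another: C5-S9 forms and C5-O2 breaks. At C7, O2-C7 rises to a double bond and C7-S9 drops to a single bond. The product is a thioester, with the benzene ring attached through sulfur and O2 now a terminal carbonyl oxygen. On geometries from B3LYP-D3(BJ)/def2-SVP throughout: electronic energies in the gas phase, with barriers from the reactant at its lowest located minimum. This step's barrier reads 49.1 kcal/mol at M06-2X/def2-TZVP and 46.3 kcal/mol at ωB97M-V/def2-TZVP, a move by -2.8 kcal/mol. Its class, 253 steps computed alike, has a median of -2.6 kcal/mol for that change, with eight of ten from -2.8 kcal/mol to -2.4 kcal/mol: this step lies at the lower edge of that span. For a next step of this class computed alike, add the class's median to its barrier at M06-2X/def2-TZVP and allow 0.2 kcal/mol either way for the barrier at ωB97M-V/def2-TZVP: in the class itself that held for eight of ten or more of the steps. By themselves this step's two barriers differ by 2.8 kcal/mol; the sum with the median is 46.5 kcal/mol, 0.2 kcal/mol the distance left: within the allowance. This step is itself among the 253 steps counted.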